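`NC(=O)/[CH:2]=[CH:9]/[CH:4]=[CH:3]/COC[CH:5]=[CH2:8]`

As drawn, a carboxamide group sits on C2, and C2 is double-bonded to C9. C9 is joined to C4, and C4 is double-bonded to C3. C3 carries a methylene group that leads through one oxygen and a second methylene group to C5, and C5 is double-bonded to the terminal carbon C8. The reaction as drawn is `NC(=O)/[CH:2]=[CH:9]/[CH:4]=[CH:3]/COC[CH:5]=[CH2:8]>>NC(=O)[C@H:2]1[CH2:8][C@@H:5]2COC[C@H:3]2[CH:4]=[CH:9]1`. As drawn, from left to right, this step is an intramolecular Diels-Alder reaction. Two new bonds form, C3-C5 and C2-C8. C5-C8, C3-C4 and C9-C2 each drop to a single bond, and C4-C9 rises to a double bond. The product as drawn holds a six-membered carbon ring fused to a five-membered ring with one oxygen. The transition state of this path is trans, with the carboxamide's carbonyl group s-cis to the C2-C9 double bond.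

The forecaster reasoned that a three-atom tether closing a five-membered ring with a trans fusion would burden the transition state. It thought the carboxamide on C2 would help the diene only modestly. The forecaster judged the terminal alkene unactivated and thought electronic help would be weak. For the overall energy, the forecaster reasoned that two pi bonds becoming two sigma bonds would run downhill. It expected the trans fusion and the amide's lost conjugation with the diene to take some of that back.

Now the height of the climb. Energies are given in electronic energy at ωB97M-V/def2-TZVP//B3LYP-D3(BJ)/def2-SVP in the gas phase and a barrier is counted from the reactant at its lowest located minimum, unless something else is named. The calculation gives a 26.5 kcal/mol barrier at ωB97M-V/def2-TZVP//B3LYP-D3(BJ)/def2-SVP in the gas phase, in electronic energy, above the reactant at its lowest located minimum. The blind forecast of 28.0 kcal/mol for the barrier in electronic energy above the reactant at its lowest located minimum at ωB97M-V/def2-TZVP//B3LYP-D3(BJ)/def2-SVP in the gas phase lies 1.5 kcal/mol over the calculated value and counts as a hit.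

A second starting point is the minimum that the path itself reaches on the reactant side, and from it the climb comes out as a 21.2 kcal/mol barrier at ωB97M-V/def2-TZVP//B3LYP-D3(BJ)/def2-SVP in the gas phase, in electronic energy, above the minimum at the reactant end of the path.

Then the method. Level after level on the same structures (the saddle point and the minima on both sides, from B3LYP-D3(BJ)/def2-SVP), the barrier in electronic energy above the reactant at its lowest located minimum in the gas phase reads 22.3 kcal/mol at B3LYP-D3(BJ)/def2-SVP, 25.2 kcal/mol at M06-2X/6-311+G(d,p), 23.8 kcal/mol at M06-2X/6-31G(d), 26.3 kcal/mol at M06-2X/def2-TZVP and 26.5 kcal/mol at ωB97M-V/def2-TZVP. Set against the level of the geometry, going from B3LYP-D3(BJ)/def2-SVP to M06-2X/6-31G(d)//B3LYP-D3(BJ)/def2-SVP, in electronic energy in the gas phase, raises the barrier, counted from the reactant at its lowest located minimum, by 1.5 kcal/mol. Likewise, going from B3LYP-D3(BJ)/def2-SVP to M06-2X/6-311+G(d,p)//B3LYP-D3(BJ)/def2-SVP, in electronic energy in the gas phase, raises the barrier, counted from the reactant at its lowest located minimum, by 2.9 kcal/mol. And going from B3LYP-D3(BJ)/def2-SVP to M06-2X/def2-TZVP//B3LYP-D3(BJ)/def2-SVP, in electronic energy in the gas phase, raises the barrier, counted from the reactant at its lowest located minimum, by 4.0 kcal/mol.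

Solvent comes in at the end of this list. For acetonitrile, at B3LYP-D3(BJ)/def2-SVP, in electronic energy, a conductor-like polarizable continuum model of acetonitrile in place of the gas phase moves the barrier, counted from the reactant at its lowest located minimum, by 0.2 kcal/mol: the two values count as about the same. Again for acetonitrile, at B3LYP-D3(BJ)/def2-SVP, in electronic energy, the SMD (solvation model based on density) continuum model of acetonitrile in place of the gas phase moves the barrier, counted from the reactant at its lowest located minimum, by 0.1 kcal/mol: the two values count as about the same. For toluene, at B3LYP-D3(BJ)/def2-SVP, in electronic energy, a conductor-like polarizable continuum model of toluene in place of the gas phase moves the barrier, counted from the reactant at its lowest located minimum, by 0.1 kcal/mol: the two values count as about the same. Again for toluene, at B3LYP-D3(BJ)/def2-SVP, in electronic energy, the SMD (solvation model based on density) continuum model of toluene in place of the gas phase moves the barrier, counted from the reactant at its lowest located minimum, by 0.4 kcal/mol: the two values count as about the same.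

The step leads to the bicyclic product `NC(=O)[C@@H]1C=C[C@@H]2COC[C@H]2C1`. The step ends with a -34.0 kcal/mol reaction energy at ωB97M-V/def2-TZVP//B3LYP-D3(BJ)/def2-SVP in the gas phase, in electronic energy, between the reactant and the product, each at its lowest located minimum. The blind forecast of -34.0 kcal/mol for the reaction energy in electronic energy between the reactant and the product, each at its lowest located minimum at ωB97M-V/def2-TZVP//B3LYP-D3(BJ)/def2-SVP in the gas phase is exactly the calculated value and counts as a hit. The path shows a -38.4 kcal/mol reaction energy at ωB97M-V/def2-TZVP//B3LYP-D3(BJ)/def2-SVP in the gas phase, in electronic energy, between the minima at the two ends of the path. The same pair shows a -34.3 kcal/mol reaction energy at B3LYP-D3(BJ)/def2-SVP in the gas phase, in electronic energy, between the minima at the two ends of the path.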